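In `C/[CH:8]=[CH:2]/[CH:9]=[CH:5]/C=O.FC[CH:3]=[O:6]>>C[C@@H:8]1[CH:2]=[CH:9][C@H:5](C=O)[C@@H:3](CF)[O:6]1`, the left-hand molecule has a chain that runs from C8 through C2 and C9 to C5; C8 carries a methyl group and C5 a carbonyl group. The right-hand molecule has a fluoromethyl group on C3, and C3 is doubly bonded to O6. Two bonds form, C5-C3 and C8-O6, and they close a six-membered ring of C8, C2, C9, C5, C3 and O6 in the product as drawn. C9-C2 rises to a double bond, and C5-C9, C2-C8 and C3-O6 each drop to a single bond. The methyl, carbonyl and fluoromethyl groups remain as substituents of that ring.

As drawn, from left to right, this step is a hetero-Diels-Alder reaction of a diene with a heterodienophile.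

At the saddle point the reacting atoms form a ring of six atoms, and the shape is exo, with the carbonyl group on C5 turned s-trans to the reacting C5-C9 double bond. That saddle point and the minima on both sides were optimised at B3LYP-D3(BJ)/def2-SVP; every other level in this discussion is a single point on those geometries. How high is the barrier at each level, and what reaction energy does each level give? What does going from the geometry's own level to each of the others do to the barrier? The level is B3LYP-D3(BJ)/def2-SVP in the gas phase, the energies are given in electronic energy and a barrier is counted from the separated molecules, unless something else is named.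

The shifts come before the barriers themselves. Three other levels stand beside the geometry's own, taken one functional after another and one basis set after another. For the first of them, set against B3LYP-D3(BJ)/def2-SVP, B3LYP-D3(BJ)/def2-TZVP//B3LYP-D3(BJ)/def2-SVP raises the barrier, counted from the separated molecules, by 6.3 kcal/mol; both barriers are in electronic energy in the gas phase. For the second, set against B3LYP-D3(BJ)/def2-SVP, ωB97X-D/def2-SVP//B3LYP-D3(BJ)/def2-SVP raises the barrier, counted from the separated molecules, by 3.9 kcal/mol; both barriers are in electronic energy in the gas phase. The third level pairs the functional of the second with the basis set of the first. Here, set against B3LYP-D3(BJ)/def2-SVP, ωB97X-D/def2-TZVP//B3LYP-D3(BJ)/def2-SVP raises the barrier, counted from the separated molecules, by 9.7 kcal/mol; both barriers are in electronic energy in the gas phase.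

Now the barriers, in the same order of levels. The reference value is a 13.7 kcal/mol barrier above the separated molecules, in electronic energy at B3LYP-D3(BJ)/def2-SVP in the gas phase. Beside it stands a 20.0 kcal/mol barrier above the separated molecules, in electronic energy at B3LYP-D3(BJ)/def2-TZVP//B3LYP-D3(BJ)/def2-SVP in the gas phase. The next entry is a 17.6 kcal/mol barrier above the separated molecules, in electronic energy at ωB97X-D/def2-SVP//B3LYP-D3(BJ)/def2-SVP in the gas phase. The last of the four is a 23.4 kcal/mol barrier above the separated molecules, in electronic energy at ωB97X-D/def2-TZVP//B3LYP-D3(BJ)/def2-SVP in the gas phase.

The saddle point now drops out of the question, which turns to where the product ring lies with respect to the two starting molecules. The calculation returns a reaction energy that comes to -22.8 kcal/mol between the separate, relaxed molecules of the two sides, in electronic energy at B3LYP-D3(BJ)/def2-SVP in the gas phase. Next stands a reaction energy that comes to -14.3 kcal/mol between the separate, relaxed molecules of the two sides, in electronic energy at B3LYP-D3(BJ)/def2-TZVP//B3LYP-D3(BJ)/def2-SVP in the gas phase. After that comes a reaction energy that comes to -29.3 kcal/mol between the separate, relaxed molecules of the two sides, in electronic energy at ωB97X-D/def2-SVP//B3LYP-D3(BJ)/def2-SVP in the gas phase. The final value is a reaction energy that comes to -21.5 kcal/mol between the separate, relaxed molecules of the two sides, in electronic energy at ωB97X-D/def2-TZVP//B3LYP-D3(BJ)/def2-SVP in the gas phase.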